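Look at the drawing and ask which groups sit on or next to the reacting atoms: `C[C@H:5]1[CH:3]=[C:7](C=O)[CH2:6][C:1](=O)[O:9]1>>C/[CH:5]=[CH:3]/[C:7](C=O)=[CH2:6].O=[C:1]=[O:9]`. As drawn, from left to right, this step is a retro-hetero-Diels-Alder loss of carbon dioxide from a 3,6-dihydro-2-pyranone to a diene. What is the starting molecule? You have `C[C@H:5]1[CH:3]=[C:7](C=O)[CH2:6][C:1](=O)[O:9]1`, a six-membered ring of five carbons and one oxygen. Where is the ester group? C1 carries the carbonyl oxygen and is bonded to the ring oxygen O9, and O9 is bonded in turn to C5. What sits on C5? It bears a methyl group and one hydrogen, and it is a stereocentre. Its other neighbour, C3, carries one hydrogen and is double-bonded to C7, which bears the formyl group. C6 is a methylene carbon between C7 and C1. Which bonds break? C6-C1 breaks, and C5-O9 breaks. O9-C1 rises to a double bond. C6-C7 rises to a double bond, C3-C5 rises to a double bond, and C7-C3 drops to a single bond. What do you have at the end? C1 with its two oxygens makes up `O=C=O`. The chain C5, C3, C7, C6 makes up the diene `[CH2:6]=[C:7](C=O)/[CH:3]=[CH:5]/C`, with the methyl group on C5 and the formyl group on C7. Each barrier stands above the reactant at its lowest located minimum; all barriers rest on electronic energies from B3LYP-D3(BJ)/def2-SVP; the structures are the gas-phase ones throughout, and a solvent model is laid on them in single-point calculations. This step has a barrier of 37.8 kcal/mol in a conductor-like polarizable continuum model of acetonitrile and one of 38.1 kcal/mol in the SMD (solvation model based on density) continuum model of acetonitrile: the change of model shifts the barrier by +0.3 kcal/mol. With 493 steps of this class counted, the barrier shifts by a median of +0.7 kcal/mol, in eight of ten steps by +0.3 kcal/mol to +1.1 kcal/mol; this step, itself counted, lies at the lower edge of that span. For a further step that belongs to this class, the barrier in the SMD model of acetonitrile is estimated as the one in the conductor-like model of acetonitrile plus 0.7 kcal/mol, plus or minus 0.4 kcal/mol, the farthest that the span runs from its median; the margin tells how well the one model's barrier can stand in for the other's, nothing on either model's accuracy; with 0.4 kcal/mol of margin on 0.7 kcal/mol, eight cases of ten share the sign of the shift, while its size runs from +0.3 kcal/mol to +1.1 kcal/mol. Taking this step as the case, 37.8 kcal/mol plus 0.7 kcal/mol is 38.5 kcal/mol; computed in the SMD model of acetonitrile, the barrier is 38.1 kcal/mol, and that leaves 0.4 kcal/mol, inside the margin; the barrier in the conductor-like model of acetonitrile, left as it is, lies 0.3 kcal/mol from the value computed in the SMD model of acetonitrile: nearer than the rule's estimate.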